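`[CH2:9]=[N+:6]=[N-:5].C[C:3]([N+](=O)[O-])=[CH2:8]`

Notes for later, one change, one pair. Five atoms make up the ring in which the bonds change: C9, N6, N5, C3 and C8. `[CH2:9]=[N+:6]=[N-:5]` brings C9, N6 and N5, and the other molecule brings C8 and C3. Two bonds form, C9-C8 and N5-C3, closing the ring; C8-C3 drops to a single bond, and C9-N6 drops to a single bond.

The two reactions differ at one spot. C3 carries a methyl group in both, plus a nitro group in `[CH2:8]=[C:3](C)[N+](=O)[O-]` and an ethoxy group in `[CH2:8]=[C:3](C)OCC`. The varied group sits directly on C3, an atom that gains a bond, and one bond away from C8, the carbon at the other new bond. What to ask: how high is the barrier in each case? At the transition state, what happens at N5-C3, right beside the varied group? And what happens at C9-C8, one atom further off?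

Conventions: the level is ωB97M-V/def2-TZVP//B3LYP-D3(BJ)/def2-SVP in the gas phase and the energies are given in electronic energy, unless something else is named; a barrier is counted from the separated molecules. In the calculation, from the nitro member to the ethoxy member the barrier in electronic energy above the separated molecules at ωB97M-V/def2-TZVP//B3LYP-D3(BJ)/def2-SVP in the gas phase goes up by 14.1 kcal/mol, from 9.4 kcal/mol to 23.5 kcal/mol.

Now each transition state, starting at the carbon that carries the varied group. How long is N5-C3 in each? In the optimised structures, N5-C3 at the transition state of the nitro member, 2.48 Å, is longer than that bond at the transition state of the ethoxy member, 2.42 Å. Before any talk of progress: bond orders are Wiberg bond orders in the IAO basis, at B3LYP-D3(BJ)/def2-SVP. How far has this bond come? Computed, the share of its change in bond order that N5-C3 has made at the transition state of the ethoxy member, 26%, is larger than that at the transition state of the nitro member, 20%.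

Then C9-C8, at the methylene end. Its length: C9-C8 at the transition state of the nitro member, 2.15 Å, is shorter than that bond at the transition state of the ethoxy member, 2.21 Å. And its progress: the share of its change in bond order that C9-C8 has made at the transition state of the nitro member, 39%, and that at the transition state of the ethoxy member, 36%, are about the same.

Setting the two new bonds against each other inside one structure, C9-C8 is further along than N5-C3 at the transition state of the nitro member. On position along the path, the transition state is early in both members.

Where does the step end? By the calculation, the reaction energy in electronic energy between the separate, relaxed molecules of the two sides at ωB97M-V/def2-TZVP//B3LYP-D3(BJ)/def2-SVP in the gas phase for the nitro member, -39.2 kcal/mol, is lower than that for the ethoxy member, -36.2 kcal/mol.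

Does the N5-C3 distance at the transition state go with the barrier in this pair?

In this pair the lower barrier in electronic energy above the separated molecules at ωB97M-V/def2-TZVP//B3LYP-D3(BJ)/def2-SVP in the gas phase goes with the longer N5-C3 distance at the transition state.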